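How high is the barrier when this diazo compound closes onto the double bond of its partner, and how far does that number differ from one setting of the calculation to another?

Start with the ring of atoms in which the bonds change: it has five members at the transition state, and you can pick them out of the labelled reaction, `C[C:1](C)=[N+:9]=[N-:3].CC(=O)[C:8](C)=[CH2:4]>>CC(=O)[C@:8]1(C)[N:3]=[N:9][C:1](C)(C)[CH2:4]1`. Walk round it: C1, N9, N3, C8, C4, and back to C1. Three of those atoms come from the diazo compound `CC(C)=[N+]=[N-]` and two from its partner `C=C(C)C(C)=O`.

Take the two partners one at a time. In the diazo compound, C1 carries two methyl groups and a double bond to N9; N9 bears the formal plus charge, and the end atom N3 bears the formal minus charge. So the chain C1, N9, N3 has two ends, C1 and N3, open to new bonds. In the partner, C4 is a methylene end, C8 carries a methyl group and an acetyl group, and a double bond joins the two.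

Now read the product as drawn, keeping the labels in view. C1 is bonded to C4, and N3 is bonded to C8. So two bonds form, C1-C4 and N3-C8, in the same step. The carbon end of the diazo chain is joined to the methylene end, and the nitrogen end is joined to the carbon that bears the acetyl group. C1-N9 drops to a single bond, and C4-C8 drops to a single bond. The two nitrogens are drawn doubly bonded on both sides of the arrow, and in the product neither bears a formal charge. C4 stays a methylene, now between C1 and C8. C8 is drawn as a stereocentre, with the acetyl group, the methyl group, N3 and C4 around it. At the saddle point of this step, the acetyl carbonyl group is s-cis to the reacting C4-C8 double bond.

No structure was relaxed in a solvent: each number there rests on single points at the gas-phase geometries and is set against the gas phase; energies are electronic, at B3LYP-D3(BJ)/def2-SVP, the barrier counted from the complex of the two partners; 0.5 kcal/mol or less counts as about the same.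

The calculation finds a barrier of 8.9 kcal/mol in the gas phase for this step.

With the conductor-like model, acetonitrile lowers the barrier by 1.3 kcal/mol; toluene lowers it by 0.7 kcal/mol.

With SMD, acetonitrile lowers the barrier by 1.0 kcal/mol; toluene lowers it by 0.4 kcal/mol: the second counts as about the same as in the gas phase.

Which of the two continuum models is used, the conductor-like one or SMD, moves the barrier by no more than 0.5 kcal/mol for either solvent.

Charges are IAO charges.

The labelled atoms are C1, N9 and N3 of the diazo chain and C8 and C4 of the partner's double bond: C1-C4 and N3-C8 form between them, C1-N9 drops to a single bond, and C4-C8 drops to a single bond.

The labelled atoms bear 0.11 e less charge, whatever its sign, at the transition state than at the reactant end of the path.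

Take 100 steps computed alike whose labelled atoms bear over 0.10 e less charge, signs aside, at the transition state: acetonitrile in the conductor-like model lowers the barrier in 31 of them, leaves it about the same in 37 and raises it in 32; this step is among the 31 with the lower barrier; in SMD acetonitrile lowers this step's barrier.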